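How far along its path does the saddle point of the step `COC(=O)C[N+:4](=[CH2:3])[O-:8].NC(=O)[CH:1]=[CH2:2]>>COC(=O)C[N:4]1[CH2:3][C@H:1](C(N)=O)[CH2:2][O:8]1` lie, and where does that stand among the steps of its class?

Two bonds have to be made: C3-C1 forms between the methylene carbon of one molecule and the substituted alkene carbon of the other, and O8-C2 forms between the oxygen of the first molecule and the terminal alkene carbon. Two drawn double bonds have to be given up: C3-N4 drops to a single bond, and C1-C2 drops to a single bond. N4 and O8 are joined by a single line on each side of the arrow. The nitrone is `C=[N+]([O-])CC(=O)OC`, the alkene is `C=CC(N)=O`, and the product is `COC(=O)CN1C[C@H](C(N)=O)CO1`. As drawn, from left to right, this step is a 1,3-dipolar cycloaddition of a nitrone to an alkene.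

The nitrone carries two formal charges, positive on N4 and negative on O8. Its carbon end, C3, holds two hydrogens and no substituent. O8 is bonded to N4 alone. Besides C3 and O8, N4 bears a side chain, a methylene carbon joined to a methyl ester group. That side chain stands next to the reacting atoms and keeps its place on N4 throughout.

In the alkene, C1 holds one hydrogen and a primary amide group, bonded through the amide carbonyl carbon. C2 holds two hydrogens and no substituent. The amide group is the one substituent of the alkene, and it stands on the carbon that meets C3, so it ends up next to the new carbon-carbon bond.

The product has a saturated ring of five atoms, which runs N4, C3, C1, C2, O8 and back to N4. As drawn, it carries no formal charges. C3 and C2 are ring methylene carbons: C3 lies between N4 and C1, and C2 lies between C1 and O8. C1 bears the amide group and is a stereocentre, drawn as one configuration. N4 bears the ester side chain.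

At the saddle point the reacting atoms form a ring of five atoms, and the shape is endo, with the amide carbonyl group s-cis to the reacting C1-C2 double bond.

Energies are electronic, at B3LYP-D3(BJ)/def2-SVP in the gas phase, counted from the complex of the two partners; how far a bond has come means the share made of its change in Wiberg bond order between the path's two ends. This step's barrier is 10.9 kcal/mol and its reaction energy -21.7 kcal/mol. The saddle point has C3-C1 at 2.24 Å (bond order 0.34) and O8-C2 at 1.98 Å (bond order 0.43). At the saddle point the two forming bonds have come 39% of their way on the mean; its class, 415 steps computed alike, has a median of 39%, with eight of ten from 30% to 42%: this step lies inside that span. Cut in two at their median reaction energy, -20.9 kcal/mol, these steps part so: the more downhill half has its saddle points at a median of 37%, the other half at 41%: in this class the bonds have come less far at the saddle points of the more downhill steps; this step is of the more downhill half. The 87 classes computed alike, cut in three by their median reaction energies: in the most downhill third (-107.9 kcal/mol to -31.5 kcal/mol) the classes' saddle points lie at a median of 27%, in the middle third at 39%, in the third at the uphill end (-9.5 kcal/mol to +39.7 kcal/mol) at 51%; this step's class, at -20.9 kcal/mol, is of the middle third; for related steps textbooks know this direction, the more downhill the earlier the saddle point, as the Hammond postulate. Eight of ten or more of the steps of this step's class keep within 9 points of its median; allow for as much on a next step of the class; less far the more downhill that next step is.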